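Which bonds change in the step `O=[S:6]1(=O)[CH2:4][C:1](OC(F)(F)F)=[C:7](C(F)(F)F)[CH2:3]1>>O=[S:6]=O.FC(F)(F)O[C:1](=[CH2:4])[C:7](C(F)(F)F)=[CH2:3]`, and what does the calculation give for it?

The reactant `O=[S:6]1(=O)[CH2:4][C:1](OC(F)(F)F)=[C:7](C(F)(F)F)[CH2:3]1` is a ring of five atoms, one sulfur and four carbons. The sulfonyl sulfur S6 carries two oxygen atoms and is bonded to the methylene carbons C3 and C4. Next to C4 stands C1, which bears a trifluoromethoxy group through its oxygen atom. Next to C3 stands C7, which bears a trifluoromethyl group through its carbon atom. C1 and C7 are joined by the double bond of the ring.

The step drawn here, read from left to right, is a cheletropic loss of sulfur dioxide from a 3-sulfolene to a diene.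

The product side holds two molecules. One is sulfur dioxide, `O=[S:6]=O`, built around S6. The other is the open-chain diene `[CH2:4]=[C:1](OC(F)(F)F)[C:7](=[CH2:3])C(F)(F)F`, in which C3 and C4 are the two methylene ends.

Two bonds break: C4-S6 and C3-S6. With both gone, the ring is open and S6 has left the carbon chain. The four carbons C4, C1, C7 and C3 now form that chain, in this sequence. C4-C1 rises to a double bond, and C7-C3 rises to a double bond. C1-C7 drops to a single bond, the link between the two new double bonds of the diene.

The class is one in which one molecule becomes two; each reaction energy is the difference between the separate, relaxed molecules of the two sides: what the product side has, less what the reactant side has; the level is B3LYP-D3(BJ)/def2-SVP in the gas phase, for geometries and harmonic frequencies too. In electronic energy the reaction energy is 3.1 kcal/mol, with zero-point energy -0.2 kcal/mol: this step's correction comes to -3.3 kcal/mol. Every vibration keeps some energy even at absolute zero, its zero-point energy; one molecule ends as two, so some vibrations have turned into free motion, and the product side holds less zero-point energy. Taking every class together, over 8,144 computed steps in which one molecule becomes two, none larger than 24 non-hydrogen atoms, the median of the corrections is -3.8 kcal/mol and four in five fall between -5.0 kcal/mol and -2.4 kcal/mol; without a class to go by, the estimate is the electronic reaction energy less 3.8 kcal/mol, give or take 1.4 kcal/mol. In this one class 493 steps are counted: median correction -3.5 kcal/mol, four fifths of them between -3.8 kcal/mol and -3.2 kcal/mol; the step told here stands inside that range. The finer rule puts the reaction energy with zero-point energy of a further step of the class at its electronic reaction energy less 3.5 kcal/mol, margin 0.3 kcal/mol, that range's farthest reach from its median; a margin here is on the correction alone, not on the reaction energy's own accuracy. For this step the coarser estimate is -0.7 kcal/mol, the computed value -0.2 kcal/mol: 0.5 kcal/mol away, inside the coarser rule's margin of 1.4 kcal/mol. The class's rule on this step: 3.1 kcal/mol less 3.5 kcal/mol gives -0.4 kcal/mol, 0.2 kcal/mol from the computed -0.2 kcal/mol, inside the class's margin of 0.3 kcal/mol; on this step the class's rule is the closer of the two. This step's electronic reaction energy is better taken from ωB97M-V/def2-TZVP, which on the same geometries gives +12.8 kcal/mol. With zero-point energy that makes +9.5 kcal/mol, which is uphill, not downhill.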